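`c1ccc(c([O:1][c:7]2[c:4](-[c:5]3[cH:8]n(C)c(=O)c4[nH]c([cH:10][c:2]43)C(=O)NCC)[cH:6]c(CO)cc2)c1C)C`

The core of this molecule is a pyridone ring fused to a five-membered pyrrole ring. The pyridone nitrogen carries a methyl group, and its carbonyl stands on the carbon next to the fusion. The pyrrole carries an ethyl amide on the carbon beside its ring nitrogen. A single bond, C5-C4, joins the pyridone ring to a benzene ring. That benzene ring holds a hydroxymethyl group para to O1, and O1 links it to a phenyl ring with a methyl group on each side of the oxygen. Here is the drawing I am working from: `c1ccc(c([O:1][c:7]2[c:4](-[c:5]3[cH:8]n(C)c(=O)c4[nH]c([cH:10][c:2]43)C(=O)NCC)[cH:6]c(CO)cc2)c1C)C`. The moving part is C5-C4. The motion is a rotation about the bond between two aromatic rings, through the plane. Next to the axis, C8 bears a hydrogen, C2 belongs to a fused ring, C6 bears a hydrogen and C7 bears an ether oxygen. Going through the plane brings C2 past C6 and C8 past C7. A neural network potential named OrbMol v2 supplied coordinates and energies.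

A forecaster looked at the drawing and treated the turn as a biaryl case. On the fused side, the forecaster saw only a hydrogen at C8, while H10 sat in a peri-like spot, held away from the axis by the outward splay of the five-membered ring, which softened that contact. On the benzene side, the one real source of bulk was the aryloxy oxygen on C7. The forecaster judged the flat form to be the kinder pairing: H10 met H6 in a clash eased by the splay, and H8 met O1 in a tight contact that was partly attractive, as the neighbouring nitrogen and carbonyl polarised H8. The oxygen was small at the point of contact, the dimethylphenyl ring could swing out of the plane, and regained conjugation paid back a little of the cost. That reasoning put the barrier above plain biphenyl and a simple ortho-alkoxy biaryl, yet well below a more heavily ortho-substituted biaryl. The forecaster also pictured a clearly twisted start, with the ortho contacts pushing the rings apart and the dimethylphenoxy ring leaning over the pyridone face.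

Turning to the calculation, the angle between the two ring planes goes from about 45° in the starting form to 1° at the top of the barrier and to about 50° in the final form. For the twist at the start the forecast stood at 52°, about 7° too wide. Now look at each edge of the rings as they pass. Where C2 passes C6, H10···H6 closes to 1.70 Å at the top of the barrier, and at the top of the barrier, where C8 meets C7, H8···O1 is down to 1.96 Å. C5-C4 comes to 1.49 Å at the top of the barrier, against 1.48 Å in the starting form and 1.48 Å in the final form. The angle C5-C4-C7 runs from 123° in the starting form to 126° at the top of the barrier and to 122° in the final form. The torsion angle C2-C5-C4-C7 is -179° at the top of the barrier. Then come the energies. The scale is gas-phase electronic energy, from the starting form. The turn costs a 6.2 kcal/mol barrier. The barrier rests on one starting conformer. For the barrier the guess was 6.0 kcal/mol, 0.2 kcal/mol too low. The potential approximates ωB97M-V with def2-TZVPD. The end lies at 0.7 kcal/mol against the start, which counts as level. Only this passage was computed, not the one that brings C2 past C7.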